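In `CO[C:2]1=[CH:9][C@H:8](C(C)C)[C:1]1=O>>CO[C:2](/[CH:9]=[CH:8]/C(C)C)=[C:1]=O`, C1-C8 has to break, and C1-C2, C9-C8 and C2-C9 have to change their order; no two atoms that stand apart in the reactant are joined in the product. As drawn, from left to right, this step is an electrocyclic ring opening of a cyclobutenone to a vinylketene. The reactant is a ring of four carbon atoms, C1, C2, C9 and C8, joined in that sequence and closed by the single bond from C8 to C1. C1 is the carbonyl carbon of the ring and carries a doubly bonded oxygen outside it. C2 carries a methoxy group and no hydrogen. C9 carries one hydrogen and is doubly bonded to C2. C8 is the saturated ring atom: it carries one hydrogen and an isopropyl group, and with four different neighbours it is the stereocentre of the molecule, drawn with a defined configuration. Every bond that changes lies in the ring; the bonds to the oxygen on C1, to the methoxy group and to the isopropyl group stand alike on both sides of the drawing. C1-C8, the single bond between the carbonyl carbon and the saturated ring atom, breaks, and the ring opens. C2-C9 drops to a single bond. C1-C2 rises to a double bond. C9-C8 rises to a double bond. The product is an open chain. C1 now bears two double bonds, one to C2 and one to oxygen, and no further neighbour. C2 bears the methoxy group and a single bond to C9. C8 bears its hydrogen and the isopropyl group and is a stereocentre no longer, and the new double bond is drawn trans, with C2 and the isopropyl group on opposite sides. Counted from the reactant at its lowest located minimum; in this class one molecule passes through the saddle point; all at B3LYP-D3(BJ)/def2-SVP in the gas phase, the geometries and harmonic frequencies too. Vibrations keep half a quantum each even at absolute zero: the zero-point energy; its change on the way to the saddle point goes into the barrier. 30.4 kcal/mol in electronic energy, 28.4 kcal/mol with zero-point energy: a correction of -2.0 kcal/mol. Four in five of 606 counted reactions of the class show a correction from -1.9 kcal/mol to -1.5 kcal/mol, median -1.7 kcal/mol. What to try on a further reaction of the class: take off 1.7 kcal/mol, allow a margin of 0.2 kcal/mol; at least four cases in five stayed inside that. 30.4 kcal/mol less 1.7 kcal/mol leaves 28.7 kcal/mol; computed: 28.4 kcal/mol; the gap, 0.3 kcal/mol, lies outside the margin.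

How often such an estimate holds was counted on some computed cases of the class; for further cases it may hold less often.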